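`FC(F)(F)c1cc[c:5](=[O:1])[nH:7]n1.[OH2:9]`

One ring position varies in this series: the carbon atom that stands three ring bonds from C5 in either direction. Five groups are tried there: trifluoromethyl, tert-butyl, methyl, methoxy and acetyl. The trifluoromethyl member shows the reaction that all five share: `FC(F)(F)c1cc[c:5](=[O:1])[nH:7]n1.[OH2:9]>>FC(F)(F)c1cc[c:5]([OH:1])[n:7]n1.[OH2:9]`. The remaining four ring reactants are `CC(C)(C)c1ccc(=O)[nH]n1`, `Cc1ccc(=O)[nH]n1`, `COc1ccc(=O)[nH]n1` and `CC(=O)c1ccc(=O)[nH]n1`, and each meets one water molecule. The ring is six-membered and holds two adjacent nitrogen atoms.

Reading the drawing from left to right, two bonds form, H7-O9 and O1-H9, and two break, H7-N7 and O9-H9. C5-O1 drops to a single bond. The ring thus ends with a hydroxyl group on C5 and a bare N7. The water molecule on the right holds H7 in place of H9, and O9 is the atom that passes one hydrogen on and takes up the other. None of these reacting atoms carries the varied group. Between that group and N7 stand the second ring nitrogen and the ring carbon that bears the group.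

The members differ only in what that ring carbon bears. Four of the groups are joined to the ring through carbon, and the methoxy group is joined through oxygen. Among the four, the attached carbon carries three fluorine atoms in the trifluoromethyl group, three further carbon atoms in the tert-butyl group and three hydrogen atoms in the methyl group. In the acetyl group it carries a methyl group and a doubly bonded oxygen atom. That second carbonyl group is drawn alike on both sides of the reaction.

Two questions are open. How high is the barrier for each group, and which other quantity changes along with it? Heights on this path need a stated footing: the level here is ωB97M-V/def2-TZVP//B3LYP-D3(BJ)/ma-def2-SVP (with p functions on hydrogen) in a conductor-like polarizable continuum model of water and the kind of energy electronic energy, save where another is named; a barrier is measured from the separated molecules; the geometries were optimised in that medium too.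

The two groups with the widest gap in the calculation make a useful opening pair: the barrier in electronic energy above the separated molecules at ωB97M-V/def2-TZVP//B3LYP-D3(BJ)/ma-def2-SVP (with p functions on hydrogen) in a conductor-like polarizable continuum model of water for the tert-butyl member, 15.0 kcal/mol, is higher than that for the trifluoromethyl member, 13.1 kcal/mol. The next pair joins a carbon-bound group to the oxygen-bound one: the barrier in electronic energy above the separated molecules at ωB97M-V/def2-TZVP//B3LYP-D3(BJ)/ma-def2-SVP (with p functions on hydrogen) in a conductor-like polarizable continuum model of water for the methyl member, 14.0 kcal/mol, and that for the methoxy member, 13.8 kcal/mol, are about the same. The remaining group, with its second carbonyl, has a barrier for the acetyl member of 13.5 kcal/mol in electronic energy above the separated molecules at ωB97M-V/def2-TZVP//B3LYP-D3(BJ)/ma-def2-SVP (with p functions on hydrogen) in a conductor-like polarizable continuum model of water. Across the five, the calculation spans a range of 1.9 kcal/mol between the lowest and the highest value of the barrier in electronic energy above the separated molecules at ωB97M-V/def2-TZVP//B3LYP-D3(BJ)/ma-def2-SVP (with p functions on hydrogen) in a conductor-like polarizable continuum model of water in the series. Beside it stands a range of 1.9 kcal/mol between the lowest and the highest value of the barrier in electronic energy above the separated molecules at B3LYP-D3(BJ)/ma-def2-SVP (with p functions on hydrogen) in a conductor-like polarizable continuum model of water in the series.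

Does the reaction energy change from member to member along with the barrier? The computed values begin with a reaction energy for the trifluoromethyl member of 7.1 kcal/mol in electronic energy between the separate, relaxed molecules of the two sides at ωB97M-V/def2-TZVP//B3LYP-D3(BJ)/ma-def2-SVP (with p functions on hydrogen) in a conductor-like polarizable continuum model of water. The tert-butyl ring shows a reaction energy for the tert-butyl member of 8.2 kcal/mol in electronic energy between the separate, relaxed molecules of the two sides at ωB97M-V/def2-TZVP//B3LYP-D3(BJ)/ma-def2-SVP (with p functions on hydrogen) in a conductor-like polarizable continuum model of water. Next comes a reaction energy for the methyl member of 7.9 kcal/mol in electronic energy between the separate, relaxed molecules of the two sides at ωB97M-V/def2-TZVP//B3LYP-D3(BJ)/ma-def2-SVP (with p functions on hydrogen) in a conductor-like polarizable continuum model of water. The oxygen-bound group brings a reaction energy for the methoxy member of 7.2 kcal/mol in electronic energy between the separate, relaxed molecules of the two sides at ωB97M-V/def2-TZVP//B3LYP-D3(BJ)/ma-def2-SVP (with p functions on hydrogen) in a conductor-like polarizable continuum model of water. The series closes its list of reaction energies with a reaction energy for the acetyl member of 7.6 kcal/mol in electronic energy between the separate, relaxed molecules of the two sides at ωB97M-V/def2-TZVP//B3LYP-D3(BJ)/ma-def2-SVP (with p functions on hydrogen) in a conductor-like polarizable continuum model of water.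

The saddle point itself remains to be read, and the four drawn bonds are the place to start. Bond orders are Wiberg bond orders in the IAO basis and charges are IAO charges, at B3LYP-D3(BJ)/ma-def2-SVP (with p functions on hydrogen). Where along the path does that point lie? In the calculation, the transition state is central in all five members.

How far has H7 travelled away from N7? The optimised structures give this: in rising order of the length of H7-N7 at the transition state: the methoxy member, 1.23 Å, and the tert-butyl member, 1.23 Å, and the methyl member, 1.24 Å, about the same; the acetyl member, 1.43 Å, and the trifluoromethyl member, 1.44 Å, about the same. And how close has it come to O9? Here, in rising order of the length of H7-O9 at the transition state: the acetyl member, 1.12 Å, and the trifluoromethyl member, 1.12 Å, about the same; the methoxy member, 1.28 Å, and the methyl member, 1.28 Å, and the tert-butyl member, 1.29 Å, about the same. The second hydrogen makes the same kind of journey, from O9 toward O1. For the bond that it leaves, in rising order of the length of O9-H9 at the transition state: the trifluoromethyl member, 1.12 Å, and the acetyl member, 1.13 Å, about the same; the methoxy member, 1.34 Å, and the methyl member, 1.34 Å, and the tert-butyl member, 1.35 Å, about the same. For the bond that it enters, in rising order of the length of O1-H9 at the transition state: the tert-butyl member, 1.12 Å, and the methoxy member, 1.13 Å, and the methyl member, 1.13 Å, about the same; the acetyl member, 1.34 Å, and the trifluoromethyl member, 1.36 Å, about the same.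

Which of the two new bonds has come further within a single member? H7-O9 at the transition state of the trifluoromethyl member, 1.12 Å, is shorter than O1-H9, 1.36 Å, and at the transition state of the trifluoromethyl member, H7-O9 is further along than O1-H9. Do the two bonds at H7 keep pace with each other there? At the transition state of the trifluoromethyl member, H7-O9 and H7-N7 are about equally far along. The two bonds at H9 are the next pair: at the transition state of the trifluoromethyl member, O1-H9 and O9-H9 are about equally far along.

And with the acetyl group on the ring? O1-H9 at the transition state of the acetyl member, 1.34 Å, is longer than H7-O9, 1.12 Å, and at the transition state of the acetyl member, O1-H9 is less advanced than H7-O9. Its pairs at each hydrogen read as follows in the calculation: at the transition state of the acetyl member, H7-O9 and H7-N7 are about equally far along, and O1-H9 and O9-H9 are about equally far along at the transition state of the acetyl member.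

What of the methyl group? H7-O9 at the transition state of the methyl member, 1.28 Å, is longer than O1-H9, 1.13 Å, and at the transition state of the methyl member, H7-O9 is less advanced than O1-H9. A further pair in that structure is H7-N7 and O9-H9: at the transition state of the methyl member, H7-N7 is less advanced than O9-H9. The oxygen-bound group comes next: O1-H9 at the transition state of the methoxy member, 1.13 Å, is shorter than H7-O9, 1.28 Å, and at the transition state of the methoxy member, O9-H9 is further along than H7-N7. The tert-butyl group completes the five: O1-H9 at the transition state of the tert-butyl member, 1.12 Å, is shorter than H7-O9, 1.29 Å, and O9-H9 is further along than H7-N7 at the transition state of the tert-butyl member.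

Do the charges on the reacting atoms differ between members as well? On the migrating hydrogen that leaves the ring, in rising order of the charge on H7 at the transition state: the methoxy member, 0.30 e, and the methyl member, 0.30 e, and the tert-butyl member, 0.30 e, about the same; the acetyl member, 0.33 e, and the trifluoromethyl member, 0.33 e, about the same. On the nitrogen that gives it up, in rising order of the charge on N7 at the transition state: the acetyl member, -0.20 e, and the trifluoromethyl member, -0.20 e, about the same; the methoxy member, -0.15 e, and the methyl member, -0.15 e, and the tert-butyl member, -0.14 e, about the same. The carbonyl oxygen is the next atom to ask about: in rising order of the charge on O1 at the transition state: the trifluoromethyl member, -0.56 e, and the acetyl member, -0.55 e, about the same; the methoxy member, -0.52 e, and the methyl member, -0.52 e, and the tert-butyl member, -0.52 e, about the same. On the oxygen of the water molecule, in rising order of the charge on O9 at the transition state: the methoxy member, -0.79 e, and the methyl member, -0.79 e, and the tert-butyl member, -0.79 e, about the same; the acetyl member, -0.61 e, and the trifluoromethyl member, -0.60 e, about the same. What remains is the hydrogen that the water molecule hands over. The calculation finds H9 with a charge of 0.35 e at the transition state of the trifluoromethyl member, H9 with a charge of 0.35 e at the transition state of the acetyl member and H9 with a charge of 0.33 e at the transition state of the methyl member. The other two rings have H9 with a charge of 0.33 e at the transition state of the methoxy member and H9 with a charge of 0.33 e at the transition state of the tert-butyl member.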